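Start with what the forecaster could see, and what it could not. It had the structures, the bonds that change, the level and the medium; it had no number of the calculation. You get the same view now, so here is the step: `C[C:2]([O:7][CH2:3][CH:5]=[CH2:4])=[S:9]>>C[C:2](=[O:7])[S:9][CH2:4][CH:5]=[CH2:3]`.

The step drawn here, read from left to right, is a concerted [3,3] rearrangement of an O-allylic thiono compound to the S-allylic thiolo compound.

Read the left side with me. C2 carries a methyl group, a double bond to S9 and a single bond to O7. O7 is joined to C3, and the chain runs on through C5 to C4, with the double bond between C5 and C4. What changes on the way to the right side? S9-C4 forms and O7-C3 breaks. C2-O7 rises to a double bond, and S9-C2 drops to a single bond. In the chain, C3-C5 rises to a double bond and C5-C4 drops to a single bond.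

What would you make of that? The forecaster reasoned that a carbon-sulfur double bond would be traded for a much stronger carbon-oxygen double bond. It expected a strongly exothermic step, and that should pull the transition state toward the reactant side. The forecaster pictured sulfur as a soft atom making long-range bonds, so S9-C4 should stay long at the saddle point. O7-C3 should have stretched only to a weakened single bond. The weak carbon-sulfur double bond should be easily sacrificed, and that should ease the barrier. The forecaster guessed a figure for the barrier and a figure for each of the two bonds; it expected an early transition state.

Now turn to the calculation. How high is the climb? Note the convention before you answer: barriers are counted from the reactant at its lowest located minimum; unless something else is named they are given in electronic energy with zero-point energy, in the gas phase, at PBE0-D3(BJ)/def2-TZVP//B3LYP-D3(BJ)/def2-SVP.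

The barrier in electronic energy with zero-point energy above the reactant at its lowest located minimum in the gas phase, always with the saddle point and the minima on both sides as optimised at B3LYP-D3(BJ)/def2-SVP, comes to 28.7 kcal/mol at B3LYP-D3(BJ)/def2-SVP, 29.5 kcal/mol at B3LYP/6-31G(d), 27.0 kcal/mol at B3LYP-D3(BJ)/def2-TZVP, 33.3 kcal/mol at ωB97X-D/def2-TZVP and 30.1 kcal/mol at PBE0-D3(BJ)/def2-TZVP.

The blind forecast of 25.0 kcal/mol for the barrier in electronic energy with zero-point energy above the reactant at its lowest located minimum at PBE0-D3(BJ)/def2-TZVP//B3LYP-D3(BJ)/def2-SVP in the gas phase lies 5.1 kcal/mol under the calculated value.

What does a continuum medium do to that climb? Going from the gas phase to a conductor-like polarizable continuum model of toluene at B3LYP-D3(BJ)/def2-SVP, in electronic energy, lowers the barrier, counted from the reactant at its lowest located minimum, by 1.4 kcal/mol. With the other medium, going from the gas phase to a conductor-like polarizable continuum model of acetonitrile at B3LYP-D3(BJ)/def2-SVP, in electronic energy, lowers the barrier, counted from the reactant at its lowest located minimum, by 2.6 kcal/mol.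

For the whole step, the calculation has a -15.4 kcal/mol reaction energy in electronic energy with zero-point energy between the separate, relaxed molecules of the two sides at PBE0-D3(BJ)/def2-TZVP//B3LYP-D3(BJ)/def2-SVP in the gas phase.

Now look at the saddle point itself. The structure carries a single imaginary frequency of 438i cm-1. In the calculation the reacting atoms form a ring of six atoms there, and that ring is a chair.

Take the bond that goes. You begin from O7-C3 at 1.44 Å at the reactant end of the path, and the optimised structure has O7-C3 at 1.88 Å at the transition state. The forecast of 2.05 Å for O7-C3 is 0.17 Å longer than the calculated value.

What about the bond that comes? For S9-C4 you have S9-C4 at 1.84 Å at the product end of the path and S9-C4 at 2.59 Å at the transition state. The forecast of 2.60 Å for S9-C4 is 0.01 Å longer than the calculated value and counts as a hit.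

How far have the bonds come in electronic terms? One convention is needed here: the charges are IAO charges and the bond orders are of Wiberg's kind, in the IAO basis, at B3LYP-D3(BJ)/def2-SVP. On the oxygen, the path goes from a charge of -0.29 e on O7 at the reactant end of the path to a charge of -0.39 e on O7 at the transition state. On the sulfur, it goes from a charge of -0.19 e on S9 at the reactant end of the path to a charge of -0.16 e on S9 at the transition state.

The two bonds of the drawing stand at an S9-C4 bond order of 0.29 and an O7-C3 bond order of 0.44. Around the ring, the carbon bonds to the two heteroatoms have a C2-O7 bond order of 1.42 and an S9-C2 bond order of 1.43. In the chain you find a C3-C5 bond order of 1.34 and a C5-C4 bond order of 1.59.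

Put as progress, S9-C4 stands at 30% of its change in bond order, and O7-C3 stands at 51% of its change in bond order. O7-C3 is further along than S9-C4 at the transition state. The two forming and breaking bonds have made 40% of their change in bond order on average at the transition state.

And the look of the transition state as a whole? The blind forecast that the transition state would be early does not hold: this is a central transition state.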